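When the dipole `FC(F)(F)[C:6]#[N+:3][S-:8]` meets the ketone `[O:5]=[C:1]1CCOCC1`, which end of the dipole goes to which atom of the carbonyl group, and how high is the barrier each way?

Let us begin with what the two ways share. Both start from the same pair of molecules. In the dipole, C6 carries the trifluoromethyl group and is triple-bonded to N3, and N3 is bonded to S8. C6 and S8 are the two ends that can react. The ketone is a six-membered ring with a ring oxygen in it, and its carbonyl group is made of C1 and O5, joined by a double bond. Each way, two bonds form, one from each end of the dipole, and each product as drawn has a new five-membered ring holding nitrogen, sulfur and oxygen. In both products the carbon-oxygen bond of the ketone drops to a single bond, and C6-N3 is drawn double. C1 also stays in the ring of the ketone, and the two rings share that atom.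

The two ways differ in the pairing. One way runs like this: `FC(F)(F)[C:6]#[N+:3][S-:8].C1C[C:1](=[O:5])CCO1>>FC(F)(F)[C:6]1=[N:3][S:8][C:1]2(CCOCC2)[O:5]1`. Here C6-O5 forms and S8-C1 forms, and this is the carbon to dipole sulfur path. Its product is `FC(F)(F)[C:6]1=[N:3][S:8][C:1]2(CCOCC2)[O:5]1`, where the new ring runs C6, N3, S8, C1, O5 and back to C6, with S8 and O5 both bonded to C1. The other way runs like this: `FC(F)(F)[C:6]#[N+:3][S-:8].C1C[C:1](=[O:5])CCO1>>FC(F)(F)[C:6]1=[N:3][S:8][O:5][C:1]12CCOCC2`. Here C6-C1 forms and S8-O5 forms, and this is the carbon to dipole carbon path. The carbon to dipole carbon path: this way round is one of two ways in which these two partners could add; calculation alone does not settle which way such partners take in an experiment. Its product is `FC(F)(F)[C:6]1=[N:3][S:8][O:5][C:1]12CCOCC2`, where the new ring runs C6, N3, S8, O5, C1 and back to C6, with S8 and O5 bonded to each other.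

One convention for what comes: the charges are IAO charges and the bond orders are of Wiberg's kind, in the IAO basis, at B3LYP-D3(BJ)/def2-SVP. Now the open questions. What do the new bonds look like at each transition state? Which path has which barrier? What differs in the charges?

Take the new bonds, one path at a time. The optimised structures show 1.90 Å for C6-O5 and 2.81 Å for S8-C1 at the transition state of the carbon to dipole sulfur path, and 2.03 Å for C6-C1 and 2.46 Å for S8-O5 at the transition state of the carbon to dipole carbon path. Where along the way do these structures stand? The transition state is early in both paths.

Now to the heights of the two saddle points. Read every energy as electronic energy at ωB97M-V/def2-TZVP on geometries from B3LYP-D3(BJ)/def2-SVP in the gas phase unless the sentence names something else, and every barrier as measured from the separated molecules. In the calculation, going from the carbon to dipole carbon path to the carbon to dipole sulfur path lowers the barrier in electronic energy above the separated molecules at ωB97M-V/def2-TZVP//B3LYP-D3(BJ)/def2-SVP in the gas phase by 9.8 kcal/mol, from 16.1 kcal/mol to 6.3 kcal/mol. That brings us to the verdict on the fork: the carbon to dipole sulfur path is favoured over the carbon to dipole carbon path, of the paths computed. A second pair of barriers stands beside these: the barrier in electronic energy above the separated molecules at B3LYP-D3(BJ)/def2-SVP in the gas phase on the carbon to dipole sulfur path, 3.8 kcal/mol, is lower than that on the carbon to dipole carbon path, 12.2 kcal/mol. And for the two products, the reaction energy in electronic energy between the separate, relaxed molecules of the two sides at ωB97M-V/def2-TZVP//B3LYP-D3(BJ)/def2-SVP in the gas phase on the carbon to dipole sulfur path, -47.8 kcal/mol, is lower than that on the carbon to dipole carbon path, -35.6 kcal/mol.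

What about the charges at the two saddle points? Begin with the ketone's atoms, C1 and O5: the calculation shows a charge of 0.34 e on C1 at the transition state of the carbon to dipole sulfur path, with a charge of -0.39 e on O5. The other pairing shows a charge of 0.29 e on C1 at the transition state of the carbon to dipole carbon path, with a charge of -0.47 e on O5. Turn then to the sulfur end of the dipole: the charge on S8 at the transition state of the carbon to dipole carbon path, 0.31 e, is more positive than that at the transition state of the carbon to dipole sulfur path, -0.05 e. At the carbon end, which bears the trifluoromethyl group, the charge on C6 at the transition state of the carbon to dipole carbon path, 0.01 e, is more negative than that at the transition state of the carbon to dipole sulfur path, 0.15 e. Does the charge on C6 go along with the barrier here?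

In this pair the lower barrier in electronic energy above the separated molecules at ωB97M-V/def2-TZVP//B3LYP-D3(BJ)/def2-SVP in the gas phase goes with the more positive charge on C6 at the transition state.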